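The question is how high the barrier of the step `[CH:3]#[CH:4].C[B:2](C)[Cl:1]>>C[B:2](C)/[CH:3]=[CH:4]\[Cl:1]` stands and what its transition state looks like. The forecaster could see the structures, the bonds that change, the level of theory and the medium, and it could see no number of the calculation.

The step drawn here, read from left to right, is a haloboration of an alkyne, boron and the halogen adding to one side over four centres. Partner A is `[CH:3]#[CH:4]`, which bears C3 and C4, and partner B is `C[B:2](C)[Cl:1]`, which bears Cl1 and B2. In partner B, boron carries two methyl groups and Cl1. In partner A, C3 and C4 are joined by a triple bond and each bears one hydrogen. The drawn product has boron on C3 and chlorine on C4, on the same side of a double bond. Two bonds form, C3-B2 and C4-Cl1, and one breaks, B2-Cl1.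

The forecaster pictured a single four-centre event. It reasoned that the empty orbital on B2 would accept electron density from the triple bond at C3, while Cl1 would swing across to C4. The forecaster judged that four atoms with a small angle at each corner would make an unfavourable arrangement, and it expected a barrier of corresponding height above the complex of the two partners. The forecaster expected B2-Cl1 to be stretched at the transition state, and it expected C4-Cl1 to be still long there. It pictured Cl1 midway between departure and arrival. The forecaster expected bond making and bond breaking to be balanced and the step to be moderately exothermic, and it concluded that the transition state should sit in the middle of the path.

The answer begins with the energy. What follows is electronic energy at M06-2X/def2-TZVP on geometries from B3LYP-D3(BJ)/def2-SVP in the gas phase wherever nothing else is named, with each barrier counted from the complex of the two partners. For a first look, the calculation gives a barrier in electronic energy above the separated molecules at B3LYP-D3(BJ)/def2-SVP in the gas phase that comes to 16.7 kcal/mol. The figure that answers the question is a barrier in electronic energy above the complex of the two partners at M06-2X/def2-TZVP//B3LYP-D3(BJ)/def2-SVP in the gas phase that comes to 24.2 kcal/mol. The blind forecast of 27.0 kcal/mol for the barrier in electronic energy above the complex of the two partners at M06-2X/def2-TZVP//B3LYP-D3(BJ)/def2-SVP in the gas phase came out 2.8 kcal/mol too high. The step as a whole comes with a reaction energy in electronic energy between the minima at the two ends of the path at M06-2X/def2-TZVP//B3LYP-D3(BJ)/def2-SVP in the gas phase that comes to -8.7 kcal/mol.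

The next question is where the cost of the climb lies, and for this the transition state is pulled apart into its two partners. The electronic distortion energy of partner B at B3LYP-D3(BJ)/def2-SVP in the gas phase, 25.2 kcal/mol, is larger than that of partner A, 11.7 kcal/mol. Set against these costs stands an electronic interaction energy of -20.1 kcal/mol between the two distorted partners at the transition state at B3LYP-D3(BJ)/def2-SVP in the gas phase.

The frontier orbitals tell which direction of electron flow is the cheaper one to start. The gap from the HOMO of partner B to the LUMO of partner A at B3LYP-D3(BJ)/def2-SVP, 8.8 eV, is larger than the gap from the HOMO of partner A to the LUMO of partner B at B3LYP-D3(BJ)/def2-SVP, 7.3 eV. By bond order is meant the Wiberg bond order in the IAO basis, by charge the IAO charge, at B3LYP-D3(BJ)/def2-SVP. Across the two partners, partner A has given up 0.25 e of charge at the transition state, and partner B has taken up 0.25 e of charge at the transition state. The carbon that receives the chlorine has a charge of -0.18 e on C4 at the reactant end of the path and then a charge of 0.01 e on C4 at the transition state. The migrating atom has a charge of -0.12 e on Cl1 at the reactant end of the path and then a charge of -0.23 e on Cl1 at the transition state.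

The geometry comes next, bond by bond. On the boron side, the optimised structure has C3-B2 measuring 1.57 Å at the product end of the path and C3-B2 measuring 1.74 Å at the transition state. For the arrival of chlorine at carbon, the structures give C4-Cl1 measuring 1.74 Å at the product end of the path and C4-Cl1 measuring 2.43 Å at the transition state. The forecast of 2.35 Å for C4-Cl1 came out 0.08 Å too short, which counts as a hit. For the bond that breaks, the path starts from B2-Cl1 measuring 1.79 Å at the reactant end of the path and reaches B2-Cl1 measuring 2.01 Å at the transition state. The forecast of 2.15 Å for B2-Cl1 came out 0.14 Å too long, which counts as a hit.

What remains is the look of the transition state, which the bond orders settle. The structure holds C3-B2 with a bond order of 0.59, C4-Cl1 with a bond order of 0.25 and B2-Cl1 with a bond order of 0.73. The link between the two carbons stands with C3-C4 with a bond order of 2.29. Measured as progress, C3-B2 has covered 57% of the way to its product bond order, and C4-Cl1 has covered 24% of the way to its product bond order. For the bond that breaks, B2-Cl1 has covered 38% of the way to its product bond order. Along the path the bonds change in one stage, and along the path B2-Cl1 and C4-Cl1 change together. The balance among the changes is expressed by a synchronicity of 0.78 at the transition state. On average the three forming and breaking bonds stand at 40% of their change in bond order at the transition state. The blind forecast that the transition state would be central does not hold: the transition state is early.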